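`[H]/N=C(/C)N(C)[C:4](O)=[O:2].[H][H]`

Look at C4 and read off what is bonded to it as drawn. It carries a double bond to O2, a hydroxyl group and a nitrogen. That nitrogen holds a methyl group and a second carbon, and this second carbon bears a methyl group of its own and a double bond to an imine nitrogen with its hydrogen. So C4 is the carbon of a carbamic acid group. And the partner? It is a hydrogen molecule, Ha-Hb, with nothing on either atom but the other. You have the reaction as drawn in front of you: `[H]/N=C(/C)N(C)[C:4](O)=[O:2].[H][H]>>[H]/N=C(/C)N(C)[CH:4](O)[OH:2]`. Steps of two public data sets, computed anew, with the same pattern of forming, breaking and order-changing bonds between the same elements make up its class.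

What must change between the two sides? Go through the bonds one at a time. Ha-Hb breaks. C4-Hb forms and O2-Ha forms, so two new bonds appear, one at each end of the carbon-oxygen double bond. C4-O2 drops to a single bond. Where does each hydrogen go? Hb goes to the carbon and Ha goes to the oxygen. All of these changes belong to one step, and at the saddle point the reacting atoms C4, O2, Ha and Hb form a ring of four atoms. Which parts stay as drawn? You will find the hydroxyl group on C4, the nitrogen on C4, both methyl groups and the imine double bond unchanged on the two sides. What is new in the product? C4 now bears Hb, and O2 bears Ha, which makes it a second hydroxyl group on that carbon.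

Gas phase, electronic energies, barriers from the separated molecules; the geometries come from B3LYP-D3(BJ)/def2-SVP. From B3LYP/def2-SVP to B3LYP-D3(BJ)/def2-SVP this step's barrier goes from 70.3 kcal/mol to 67.8 kcal/mol: by -2.5 kcal/mol. Over 44 steps of the class, computed alike, that change has a median of -2.2 kcal/mol; its middle eight tenths run from -2.7 kcal/mol to -1.7 kcal/mol: this step lies inside that span. The barrier at B3LYP/def2-SVP with the class's median added came within 0.5 kcal/mol of the barrier at B3LYP-D3(BJ)/def2-SVP in eight of ten or more of these steps: allow for as much on a next step of the class. This step's own sum, 68.1 kcal/mol, misses its barrier at B3LYP-D3(BJ)/def2-SVP by 0.3 kcal/mol: within the allowance; without the median added the miss is 2.5 kcal/mol; this step is itself among the 44 steps counted.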